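Start with what sits at the reacting atoms in the drawing: `O=C(C(F)(F)F)[C:2]#[N+:9][S-:5].C/[N:3]=[CH:4]/CC(F)F>>C[N:3]1[C:2](C(=O)C(F)(F)F)=[N:9][S:5][C@@H:4]1CC(F)F`. As drawn, from left to right, this step is a 1,3-dipolar cycloaddition of a nitrile sulfide to an imine.

The left-hand molecule is the nitrile sulfide, a chain of three atoms, C2, N9 and S5, with C2-N9 drawn as a triple bond, the formal plus charge on N9 and the formal minus charge on S5. A trifluoroacetyl group sits directly on C2: its carbonyl carbon is bonded to C2, and its trifluoromethyl group stands one atom out. The partner is an imine, with N3 and C4 joined by a double bond. N3 carries a methyl group. C4 carries one hydrogen and a difluoroethyl chain, with a methylene group attached to C4 and both fluorines on the next carbon out.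

The right-hand side is one neutral molecule built on a five-membered ring of N3, C2, N9, S5 and C4. Two bonds form: C2-N3 joins the nitrile carbon to the imine nitrogen, and S5-C4 joins the sulfur to the imine carbon. N3-C4 drops to a single bond. C2-N9 is drawn triple on the left and double on the right, and it is the one double bond in the ring. The formal charges on N9 and S5 are gone in the product. C4 is a stereocentre there, drawn with one configuration.

The level is B3LYP-D3(BJ)/def2-SVP in the gas phase, for geometries and harmonic frequencies too; the class is one in which two molecules become one; both reaction energies are differences between the separate, relaxed molecules of the two sides, product side less reactant side; each species counts as an ideal gas at 1 atm, 298.15 K. In electronic energy the reaction energy is -45.7 kcal/mol, in free energy -27.4 kcal/mol: this step's correction comes to +18.3 kcal/mol. Two molecules end as one, so free motion has turned into vibration: the entropy term alone comes to +15.5 kcal/mol; beside the entropy term stands +2.8 kcal/mol of zero-point energy and thermal enthalpy. Over 22,021 computed steps of every class in which two molecules become one (up to 28 non-hydrogen atoms), the middle one of the corrections is +18.1 kcal/mol; four in five stay between +16.1 kcal/mol and +19.7 kcal/mol; for a step whose class is not counted, that gives: electronic reaction energy plus 18.1 kcal/mol, margin 2.0 kcal/mol. The margin is too narrow for some kinds of joining, though, whose correction is only about 15 kcal/mol. Among 69 counted steps of this class the median correction is +17.5 kcal/mol; +15.9 kcal/mol to +18.8 kcal/mol holds four in five; the step told here stands inside that range. The reaction energy in free energy of a further step of this class is estimated by its electronic reaction energy plus 17.5 kcal/mol, the margin being 1.6 kcal/mol (how far that range reaches from its median); such a margin covers the correction alone and says nothing of how accurate either reaction energy is. This step by the coarser rule: -27.6 kcal/mol, against -27.4 kcal/mol from the calculation, a gap of 0.2 kcal/mol, inside that rule's margin of 2.0 kcal/mol. With the class known, -45.7 kcal/mol plus 17.5 kcal/mol comes to -28.2 kcal/mol, which leaves 0.8 kcal/mol to the computed -27.4 kcal/mol, inside the class's margin of 1.6 kcal/mol; the nearer estimate is the coarser one.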